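`C=C/[CH:6]=[N+:5](/C)[CH2-:8].C/[CH:4]=[CH:1]\C(F)(F)F`

Five atoms make up the ring in which the bonds change, C6, N5, C8, C4 and C1, in the reaction `C=C/[CH:6]=[N+:5](/C)[CH2-:8].C/[CH:4]=[CH:1]\C(F)(F)F>>C=C[C@H:6]1[N:5](C)[CH2:8][C@@H:4](C)[C@H:1]1C(F)(F)F`. As drawn, from left to right, this step is a 1,3-dipolar cycloaddition of an azomethine ylide to an alkene.

Three of the five atoms belong to `C=C/[CH:6]=[N+:5](/C)[CH2-:8]`. C6 carries the vinyl group and one hydrogen, N5 carries a methyl group and holds the formal plus charge, and C8 is the methylene end with the formal minus charge. As drawn, a double bond joins C6 to N5 and a single bond joins N5 to C8. The other two atoms belong to `C/[CH:4]=[CH:1]\C(F)(F)F`, where C4 carries a methyl group, C1 carries the trifluoromethyl group, and a double bond joins C4 to C1.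

Two new bonds close the ring: C6-C1 and C8-C4. C6-N5 drops to a single bond. C1-C4 drops to a single bond. The drawn product, `C=C[C@H:6]1[N:5](C)[CH2:8][C@@H:4](C)[C@H:1]1C(F)(F)F`, carries no formal charge, and it keeps the vinyl group on C6, the trifluoromethyl group on C1 and the methyl group on C4. The transition state of this path is exo, with methyl as the reference group on the alkene.

Where on the path does the transition state lie? The transition state comes at 27% of the stretch of the path in which the bonds change. Charges are IAO charges and bond orders are Wiberg bond orders in the IAO basis.

How far have the forming bonds come at the transition state? Early or late is judged here by the bond orders: on average the two forming bonds have come 21% of their way at the transition state (early under 40%, late over 60%), which makes it early; the place on the way, in per cent of the stretch, is a second measure.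

What follows is electronic energy at B3LYP-D3(BJ)/def2-SVP in the gas phase, with each barrier counted from the complex of the two partners, wherever nothing else is named. How high is the barrier? The calculation gives a barrier of 2.3 kcal/mol above the complex of the two partners, in electronic energy at B3LYP-D3(BJ)/def2-SVP in the gas phase. Beside it stands a barrier of 3.7 kcal/mol above the complex of the two partners, in electronic energy at ωB97M-V/def2-TZVP//B3LYP-D3(BJ)/def2-SVP in the gas phase.

How far apart do C6 and C1, and C8 and C4, stand at the transition state? The point at 27% of the stretch of the path in which the bonds change has an electronic energy at B3LYP-D3(BJ)/def2-SVP in the gas phase of 2.3 kcal/mol above the complex of the two partners, with 2.72 Å for C6-C1 (bond order 0.17), 2.32 Å for C8-C4 (0.29).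

The path runs in one stage. How do C6-C1 and C8-C4 stand at a point beyond the transition state? The point at 77% of the stretch of the path in which the bonds change has an electronic energy at B3LYP-D3(BJ)/def2-SVP in the gas phase of 23.2 kcal/mol below the complex of the two partners, with 2.16 Å for C6-C1 (bond order 0.65), 1.60 Å for C8-C4 (0.92). The point at 77% of that stretch is not the path's end: its energy stands 26.4 kcal/mol above the minimum at the product end of the path. The calculation finds a reaction energy that comes to -49.6 kcal/mol between the minima at the two ends of the path, in electronic energy at B3LYP-D3(BJ)/def2-SVP in the gas phase. For steps of this kind the more reliable ωB97M-V/def2-TZVP puts the reaction energy about 9 kcal/mol lower than B3LYP-D3(BJ)/def2-SVP does, which would make it about -59 kcal/mol for this step.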